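The forecaster saw the drawn structures, the bonds that change, the level and the medium, and it saw no number of the calculation. The reaction as drawn is `CC(C)C[C:2]1=[CH:3][CH2:8][N:6]=[N:9][C@H:7]1C>>CC(C)C/[C:2]([CH:3]=[CH2:8])=[CH:7]\C.[N:6]#[N:9]`.

The step drawn here, read from left to right, is a retro-Diels-Alder loss of dinitrogen from a 3,6-dihydropyridazine to a diene.

What do the structures show? The reactant is a six-membered ring with two adjacent nitrogen atoms. C8-N6 and C7-N9 break, and N9-N6 rises to a triple bond in the dinitrogen that leaves. C8-C3 and C2-C7 rise to double bonds, and C3-C2 drops to a single bond. C7 carries a methyl group, C2 an isobutyl group, and C8 is a methylene end.

What would one expect from these structures alone? The forecaster reasoned that free dinitrogen and a conjugated diene would give the step a strong driving force. It concluded that the transition state should be early.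

The forecaster expected the two breaking bonds to differ. It reasoned that the methyl group on C7 should support the radical or cationic character growing at that carbon while its bond to N9 loosened. The forecaster concluded that C7-N9 should stretch further than C8-N6.

For the barrier the forecaster reasoned from rings that lose nitrogen in the same way, and it thought the methyl group at C7 should take a little off that figure.

What do the energies come to? Here the level is ωB97M-V/def2-TZVP//B3LYP-D3(BJ)/def2-SVP in the gas phase and the energies are given in electronic energy, unless something else is named; a barrier is counted from the reactant at its lowest located minimum. The step carries a -35.9 kcal/mol reaction energy in electronic energy between the separate, relaxed molecules of the two sides at ωB97M-V/def2-TZVP//B3LYP-D3(BJ)/def2-SVP in the gas phase. The calculation finds a barrier in electronic energy above the reactant at its lowest located minimum at ωB97M-V/def2-TZVP//B3LYP-D3(BJ)/def2-SVP in the gas phase that comes to 12.3 kcal/mol. The blind forecast of 29.0 kcal/mol for the barrier in electronic energy above the reactant at its lowest located minimum at ωB97M-V/def2-TZVP//B3LYP-D3(BJ)/def2-SVP in the gas phase was 16.7 kcal/mol too high.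

How far do the carbon-nitrogen bonds stretch on the way to the saddle point? The path opens with a C8-N6 distance of 1.51 Å at the reactant end of the path and reaches a C8-N6 distance of 1.81 Å at the transition state. The forecast of 2.05 Å for C8-N6 was 0.24 Å too long.

The second bond runs from a C7-N9 distance of 1.52 Å at the reactant end of the path to a C7-N9 distance of 1.85 Å at the transition state. The forecast of 2.15 Å for C7-N9 was 0.30 Å too long. Side by side, C7-N9 at the transition state, 1.85 Å, is longer than C8-N6, 1.81 Å.

The last question concerns the bonds themselves at the saddle point. Charges are IAO charges and bond orders are Wiberg bond orders in the IAO basis, at B3LYP-D3(BJ)/def2-SVP. The two breaking bonds show a bond order of 0.61 for C8-N6 at the transition state and a bond order of 0.57 for C7-N9. The carbon frame shows a bond order of 1.28 for C8-C3, a bond order of 1.24 for C2-C7 and a bond order of 1.54 for C3-C2. The nitrogen pair shows a bond order of 2.34 for N9-N6.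

In terms of progress, C8-N6 has made 36% of its change in bond order, and C7-N9 has made 39% of its change in bond order. On average the two breaking bonds stand at 38% of their change in bond order. Seen over the whole path, along the path C7-N9 and C8-N6 change together, and the path has a single stage. At the transition state, C7-N9 and C8-N6 are about equally far along. The blind forecast that the transition state would be early holds: this is an early transition state.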